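I take the drawn step, `FC(F)(F)c1ccc(-[c:9]2[n:11][n:10][cH:8][n:4][n:5]2)cc1.C[C:7]#[CH:3]>>C[C:7]1=[CH:3][C@@H:8]2[N:10]=[N:11][C@@:9]1(c1ccc(C(F)(F)F)cc1)[N:5]=[N:4]2`, and go through the reacting atoms. C9 carries the benzene ring with the trifluoromethyl group. C8, across the ring from C9, carries a hydrogen. The six-membered ring of this molecule holds four nitrogens and two carbons. In the partner, C7 carries the methyl group and C3 carries a hydrogen.

Now I commit to the bonds. Two bonds form: C9-C7 and C8-C3. C7-C3 drops from a triple bond to a double bond. N5-N4 rises to a double bond, and so does N11-N10, while C9-N5, C9-N11, C8-N4 and C8-N10 drop from aromatic to single bonds. C9 and C8 end up joined through a two-carbon bridge, and C9 keeps its benzene ring.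

The step drawn here, read from left to right, is a Diels-Alder reaction of an azine with an alkyne.

So I know what happens to the atoms. How high is the barrier? One saddle point can carry several correct numbers, so which number do I mean? Which way does each change of energy kind go, and how far?

I fix my starting convention. What follows is electronic energy at ωB97M-V/def2-TZVP on geometries from B3LYP-D3(BJ)/def2-SVP in the gas phase, with each barrier counted from the separated molecules, wherever nothing else is named. My reference is a 17.3 kcal/mol barrier at ωB97M-V/def2-TZVP//B3LYP-D3(BJ)/def2-SVP in the gas phase, in electronic energy, above the separated molecules.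

I take zero-point energy next, and I land on an 18.3 kcal/mol barrier at ωB97M-V/def2-TZVP//B3LYP-D3(BJ)/def2-SVP in the gas phase, in electronic energy with zero-point energy, above the separated molecules. Going from electronic energy to electronic energy with zero-point energy at B3LYP-D3(BJ)/def2-SVP in the gas phase moves the barrier, counted from the separated molecules, by 1.0 kcal/mol: the two values count as about the same.

Enthalpy is my next stop. The enthalpy of activation is the heat content of the saddle point minus that of the separated molecules, with vibrational and thermal energy counted in. For this step I write down a 17.6 kcal/mol barrier at ωB97M-V/def2-TZVP//B3LYP-D3(BJ)/def2-SVP in the gas phase, in enthalpy, above the separated molecules. Going from electronic energy to enthalpy at B3LYP-D3(BJ)/def2-SVP in the gas phase moves the barrier, counted from the separated molecules, by 0.3 kcal/mol: the two values count as about the same.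

Now I move to free energy, with harmonic modes throughout. The saddle point stands at a 30.4 kcal/mol barrier at ωB97M-V/def2-TZVP//B3LYP-D3(BJ)/def2-SVP in the gas phase, in free energy (harmonic, 1 atm), above the separated molecules. Going from electronic energy to free energy (harmonic, 1 atm) at B3LYP-D3(BJ)/def2-SVP in the gas phase raises the barrier, counted from the separated molecules, by 13.1 kcal/mol.

The low modes are my next item. Their treatment gives a 30.7 kcal/mol barrier at ωB97M-V/def2-TZVP//B3LYP-D3(BJ)/def2-SVP in the gas phase, in free energy (low modes after Grimme, 1 atm), above the separated molecules.

The standard state is my last item. For the harmonic case I note a 28.5 kcal/mol barrier at ωB97M-V/def2-TZVP//B3LYP-D3(BJ)/def2-SVP in the gas phase, in free energy (harmonic, 1 M), above the separated molecules. With the low modes treated as well, I arrive at a 28.8 kcal/mol barrier at ωB97M-V/def2-TZVP//B3LYP-D3(BJ)/def2-SVP in the gas phase, in free energy (low modes after Grimme, 1 M), above the separated molecules. Going from electronic energy to free energy (low modes after Grimme, 1 M) at B3LYP-D3(BJ)/def2-SVP in the gas phase raises the barrier, counted from the separated molecules, by 11.5 kcal/mol.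

Where does the step lead?

The step has a -29.0 kcal/mol reaction energy at B3LYP-D3(BJ)/def2-SVP in the gas phase, in electronic energy, between the minima at the two ends of the path.

The step has a -31.8 kcal/mol reaction energy at ωB97M-V/def2-TZVP//B3LYP-D3(BJ)/def2-SVP in the gas phase, in electronic energy, between the minima at the two ends of the path.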